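`O=[C:8]1[O:4][C@H:9]2[CH:5]=[CH:11][C@:10]1(F)[CH:7]=[C:2]2c1cccs1>>O=[C:8]=[O:4].F[c:10]1[cH:11][cH:5][cH:9][c:2](-c2cccs2)[cH:7]1`

`O=[C:8]1[O:4][C@@H:9]2[CH:5]=[CH:11][C@@:10]1(F)[CH:7]=[CH:2]2>>O=[C:8]=[O:4].F[c:10]1[cH:11][cH:5][cH:9][cH:2][cH:7]1`

The two reactions shown share their class: either one, taken from left to right as drawn, is a retro-Diels-Alder loss of carbon dioxide from the bicyclic adduct of a 2-pyrone and an alkyne.

Same in both: the left-hand side is one bicyclic lactone, with bridgeheads C9 and C10 linked by three two-atom bridges. One bridge is O4 and the carbonyl carbon C8, with O4 on C9 and C8 on C10. The other two are the alkene units C5 and C11, and C2 and C7, with C5 and C2 on C9, and C11 and C7 on C10. Fluorine sits on C10. The right-hand side is two molecules: carbon dioxide, built from C8, O4 and the carbonyl oxygen, and a fluorobenzene ring made of the other six ring carbons, fluorine on C10.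

Bond changes, the same for both: C10-C8 breaks and C9-O4 breaks. No two atoms that were apart on the left end up bonded on the right. O4-C8 rises to a double bond. C10-C11, C10-C7, C5-C9 and C9-C2, drawn single on the left, gain double-bond character as bonds of the benzene ring, and C11-C5 and C7-C2, drawn double on the left, are bonds of that ring on the right.

The changed group is the one on C2: a 2-thienyl ring in the 2-thienyl member, a hydrogen in the hydrogen member. On the left, C2 is bonded to C9, which puts the group on an atom next to one end of the breaking C9-O4 bond. C7 stands between C2 and C10. On the right, the group is on C2 of the benzene ring, next to C9, with C7 between it and the fluorine-bearing C10.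

The four numbers rest on the structures optimised at B3LYP-D3(BJ)/def2-SVP; one definition serves both members: right-hand side less left-hand side, taken between the separate, relaxed molecules of the two sides; which member has the lower, that is the more negative, reaction energy is said only for differences above 1.0 kcal/mol; what is compared throughout is the electronic reaction energy in the gas phase.

The 2-thienyl member has a reaction energy of -50.5 kcal/mol at B3LYP-D3(BJ)/def2-SVP, the hydrogen member one of -53.5 kcal/mol; the hydrogen member's reaction energy is the lower of the two, by 3.0 kcal/mol.

At B3LYP-D3(BJ)/def2-TZVP, -55.4 kcal/mol is computed as the reaction energy of the 2-thienyl member, -58.3 kcal/mol as that of the hydrogen member; the two differ by 2.9 kcal/mol, with the hydrogen member the lower.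

Run the hydrogen member's reaction forwards and the 2-thienyl member's backwards, on paper: the energy of that exchange is the hydrogen member's reaction energy less the 2-thienyl member's.

As the level changes, the 2-thienyl member's reaction energy shifts by -4.9 kcal/mol, the hydrogen member's by -4.8 kcal/mol; the difference between the two changes by 0.1 kcal/mol, from -3.0 kcal/mol to -2.9 kcal/mol.

Within the class (329 counted pairs from 247 reactions), by size, reaction energies shift by 5.4 kcal/mol in the median and differences change by 0.3 kcal/mol; eight in ten differences change by no more than 0.5 kcal/mol; for the 250 pairs that can be ranked at B3LYP-D3(BJ)/def2-SVP, the ranking at B3LYP-D3(BJ)/def2-TZVP is the same in 231, reversed in none and too close to call in 19; the pairs counted for the class include this pair.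

In the case of one more pair from this class, take the difference at B3LYP-D3(BJ)/def2-TZVP to be its value at B3LYP-D3(BJ)/def2-SVP: within 0.5 kcal/mol of that value eight times out of ten; the lower member stays the lower in 231 of 250 pairs that can be ranked; single reaction energies are shifted at least twice as much, 5.4 kcal/mol against 0.3 kcal/mol in the median; whether either level is right in itself, these counts do not say.

The rule, applied to this pair, misses by 0.1 kcal/mol, within the 0.5 kcal/mol allowed; the hydrogen member stays the lower member, at B3LYP-D3(BJ)/def2-SVP and at B3LYP-D3(BJ)/def2-TZVP.

How often such an estimate holds was counted on some computed cases of the class; for further cases it may hold less often.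

B3LYP-D3(BJ)/def2-TZVP puts the reaction energies too low: on the same geometries ωB97M-V/def2-TZVP gives -46.8 kcal/mol for the 2-thienyl member and -48.9 kcal/mol for the hydrogen member.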